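Start with the drawings, and look only at what sits on the reacting atoms. To fix the names, partner A is `[CH2:7]=[O+:8][O-:4]`, which bears O4, C7 and O8, and partner B is `C[C:3]1=[CH:1]CCCC1=O`, which bears C1 and C3. In partner A you see a methylene carbon, C7, drawn with a double bond to O8; O8 bears a formal positive charge, and the terminal O4 a formal negative one. In partner B the ring is six-membered. C3 bears a methyl group and is bonded directly to the carbonyl carbon of the ketone. C1 bears one hydrogen and is joined to a ring methylene.

What has to happen? Compare with the product `C[C@:3]12[O:4][O:8][CH2:7][C@H:1]1CCCC2=O`. C7-C1 forms and O4-C3 forms, so a new ring closes that holds C7, O8, O4, C3 and C1. C7-O8 drops to a single bond, and C1-C3 drops to a single bond as well. Nothing breaks outright.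

That leaves you with questions. How close have the partners come at the saddle point? Does the path pause on its way? Where between the two sides does the saddle point lie?

Take the geometry of the exo transition state. The optimised structure has 2.36 Å for C7-C1 and 2.46 Å for O4-C3 at the transition state. Where do these contacts end? The path closes with C7-C1 measuring 1.55 Å at the product end of the path and O4-C3 measuring 1.43 Å.

How much bonding is there at these distances? A word on terms: by bond order is meant the Wiberg bond order in the IAO basis, by charge the IAO charge, at B3LYP-D3(BJ)/def2-SVP. At the saddle point you find a C7-C1 bond order of 0.25 at the transition state and an O4-C3 bond order of 0.15. And the two bonds that were drawn double at the start? For these the calculation finds a C7-O8 bond order of 1.41 at the transition state and a C1-C3 bond order of 1.58. On the question of a pause, the path runs in one stage. On the question of place, the transition state is early.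

Which partner gives electrons? In the calculation partner B has given up 0.07 e of charge at the transition state.

Now you need energies, and a convention for them: barriers are counted from the separated molecules; unless something else is named they are given in electronic energy with zero-point energy, in the gas phase, at ωB97M-V/def2-TZVP//B3LYP-D3(BJ)/def2-SVP. How high is the saddle point? The computed answer is a barrier in electronic energy with zero-point energy above the separated molecules at ωB97M-V/def2-TZVP//B3LYP-D3(BJ)/def2-SVP in the gas phase that comes to -0.4 kcal/mol. What does bending each partner into shape cost, and what comes back? Here the 5.0 kcal/mol of electronic energy to distort partner A, the 3.1 kcal/mol of electronic energy to distort partner B and the electronic interaction energy of -13.7 kcal/mol between them add up to the barrier of -5.6 kcal/mol in electronic energy above the separated molecules at B3LYP-D3(BJ)/def2-SVP in the gas phase. And where does the step end? The ring closure comes with a reaction energy in electronic energy with zero-point energy between the separate, relaxed molecules of the two sides at ωB97M-V/def2-TZVP//B3LYP-D3(BJ)/def2-SVP in the gas phase that comes to -60.4 kcal/mol.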